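Student: How high is the barrier when `C#CC(N)CC(=O)NC` splits into `C=CN` and `C#CC(=O)NC` in one step, and how close can one get to it from the drawings alone?

Let me begin with what the forecaster had in hand. It saw the reactant and the two products as drawn, the list of bonds that change, and the level and medium for which the answer was wanted. It saw no energy, no distance and no bond order from the calculation.

The drawings themselves say this. In `C#[C:4][CH:3](N)[CH2:5][C:6](=O)NC` the chain runs C4, C3, C5, C6. C3 carries the amino group and the ethynyl group, whose inner carbon is C4. C6 is the carbonyl carbon of the methylamide. The bond C3-C4 breaks, C5-C6 breaks, and C6-C4 forms, while C3-C5 rises to a double bond. The ethynyl group thus moves from C3 to C6, and the rest leaves as the enamine. The reacting atoms form a ring of four atoms at the transition state.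

From this the forecaster reasoned that a four-centre exchange of this kind would be forbidden by orbital symmetry as a single event. It argued that the four atoms could not keep good overlap for both bond formations at once, so that the barrier should be very high. The amino group on C3 was expected to help the developing double bond slightly, and the forecaster thought the amide carbonyl could take up some electron density. In the forecaster's view neither effect would change the forbidden topology. It reasoned further that the alkyne carbon C4 would be a poor terminus for a sideways shift, which should add to the cost. The forecaster judged that the overall exchange of bonds should cost only mildly in energy, so that the transition state would sit in the middle of the path. For the ring it expected both C5-C6 and C6-C4 to be stretched to roughly equal lengths, with the breaking bond expected to be somewhat the shorter of the two.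

Now to the optimised saddle point, starting with the geometry. The new bond appears there with a C6-C4 distance of 1.87 Å at the transition state, on its way to a C6-C4 distance of 1.47 Å at the product end of the path. For this bond, the blind forecast of 2.15 Å for C6-C4 at the transition state was 0.28 Å too long. The departing bond of the ethynyl group comes next: C3-C4 at the transition state, 2.21 Å, is longer than C6-C4, 1.87 Å. The amide side of the ring starts from a C5-C6 distance of 1.53 Å at the reactant end of the path, and the saddle point has a C5-C6 distance of 1.56 Å at the transition state. The forecast of 2.05 Å for C5-C6 was 0.49 Å too long.

How far has each bond come? A word on definitions: charges are IAO charges and bond orders are Wiberg bond orders in the IAO basis, at B3LYP-D3(BJ)/def2-SVP. On that scale C3-C4 stands at 77% of its change in bond order at the transition state, and C6-C4 stands at 53% of its change in bond order. For the third bond, C5-C6 stands at 8% of its change in bond order. In sequence, along the path C5-C6 lags behind C3-C4, and along the path C6-C4 changes before C5-C6. The motion across the saddle point, with a single imaginary frequency of 526i cm-1, can be divided among the bonds: of the stretching of the three forming and breaking bonds in the imaginary mode, C5-C6 makes up 3%. Over the whole set, the three forming and breaking bonds have made 46% of their change in bond order on average at the transition state. On where the saddle point lies, the blind forecast that the transition state would be central holds: the saddle point is central.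

That leaves your question about the height. As a convention, what follows is electronic energy at M06-2X/def2-TZVP on geometries from B3LYP-D3(BJ)/def2-SVP in the gas phase wherever nothing else is named, with each barrier counted from the minimum at the reactant end of the path. The fragmentation carries a 14.5 kcal/mol reaction energy in electronic energy between the minima at the two ends of the path at M06-2X/def2-TZVP//B3LYP-D3(BJ)/def2-SVP in the gas phase. The climb to the four-membered ring comes out as a barrier of 76.6 kcal/mol in electronic energy above the minimum at the reactant end of the path at M06-2X/def2-TZVP//B3LYP-D3(BJ)/def2-SVP in the gas phase. Set against that number, the blind forecast of 68.0 kcal/mol for the barrier in electronic energy above the minimum at the reactant end of the path at M06-2X/def2-TZVP//B3LYP-D3(BJ)/def2-SVP in the gas phase was 8.6 kcal/mol too low.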